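`C/[N:9]=[N+:6](\C)[N-:1]C(=O)C(F)(F)F.CC(=O)O[CH:5]=[CH2:4]`

Let us start with what you can read straight off the drawing. The left-hand partner is a chain of three nitrogens. At one end stands N9, which carries a methyl group. In the middle stands N6, with another methyl group and the formal positive charge. At the other end stands N1, with the formal negative charge and a trifluoroacetyl group, whose carbonyl carbon is bonded directly to N1. The drawing places a double bond between N9 and N6. The other partner is an alkene: C5 carries an acetoxy group through its oxygen, and C4 is a methylene end with nothing else on it.

Here is the whole reaction, with labels on the reacting atoms: `C/[N:9]=[N+:6](\C)[N-:1]C(=O)C(F)(F)F.CC(=O)O[CH:5]=[CH2:4]>>CC(=O)O[C@@H:5]1[N:9](C)[N:6](C)[N:1](C(=O)C(F)(F)F)[CH2:4]1`. The step drawn here, read from left to right, is a 1,3-dipolar cycloaddition of an azimine to an alkene.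

Now read the two sides against each other. N9-C5 forms and N1-C4 forms. In the same step, N9-N6 drops to a single bond and C5-C4 drops to a single bond. The formal charges on N6 and N1 are gone on the right. C5 keeps its acetoxy group, N1 keeps its trifluoroacetyl group, and the methyl groups stay on N9 and N6. The right-hand side holds a five-membered ring. Walk round it and you meet C5, N9, N6, N1 and C4. The transition state on this path has the endo shape, with the acetoxy group as the reference group.

Here is the footing for the numbers that come next: the level is B3LYP-D3(BJ)/def2-SVP in the gas phase and the energies are given in electronic energy, unless something else is named; a barrier is counted from the complex of the two partners. By bond order is meant the Wiberg bond order in the IAO basis, by charge the IAO charge.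

Now walk along the path with me, starting from the reactant end. Where does the transition state lie? The transition state comes at 55% of the stretch of the path in which the bonds change. Look at N9-C5 and N1-C4 there: at 55% of the stretch of the path in which the bonds change the electronic energy at B3LYP-D3(BJ)/def2-SVP in the gas phase is 18.8 kcal/mol above the complex of the two partners, with N9-C5 at 2.11 Å (bond order 0.40), N1-C4 at 2.03 Å (0.42). How far have the bond changes come at that point? Judged by how far the bond changes have come, the transition state is central. And how high is that saddle? The calculation gives a barrier of 18.8 kcal/mol in electronic energy above the complex of the two partners at B3LYP-D3(BJ)/def2-SVP in the gas phase. Right beside it stands a barrier of 26.5 kcal/mol in electronic energy above the complex of the two partners at ωB97M-V/def2-TZVP//B3LYP-D3(BJ)/def2-SVP in the gas phase.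

The path runs in one stage. Keep your eye on N9-C5 and N1-C4 for the next point: at 100% of the stretch of the path in which the bonds change the electronic energy at B3LYP-D3(BJ)/def2-SVP in the gas phase is 18.5 kcal/mol below the complex of the two partners, with N9-C5 at 1.50 Å (bond order 1.00), N1-C4 at 1.53 Å (0.94).

At 100% of that stretch the path is not yet at its end: the energy there lies 7.0 kcal/mol above the minimum at the product end of the path. The step has a -25.5 kcal/mol reaction energy in electronic energy between the minima at the two ends of the path at B3LYP-D3(BJ)/def2-SVP in the gas phase.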